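In `CCOC(=O)/[CH:1]=[CH:5]/[CH2:4][Se@:9](C)=[O:3]>>CCOC(=O)[C@H:1]([CH:5]=[CH2:4])[O:3][Se:9]C`, C1-O3 forms. In the same step, C4-Se9 breaks. The step drawn here, read from left to right, is a [2,3]-sigmatropic rearrangement of an allylic sulfoxide or selenoxide (the Mislow-Evans type). The reactant `CCOC(=O)/[CH:1]=[CH:5]/[CH2:4][Se@:9](C)=[O:3]` is an allylic selenoxide that also carries an ethyl ester group. Se9 bears a methyl group, the methylene carbon C4 and the doubly bonded O3, and it is drawn as a stereocentre. C4 is joined to C5, and C5 is doubly bonded to C1, which bears the ethyl ester group and one hydrogen. The ester group and C4 stand trans across the C1-C5 double bond. In the product `[CH2:4]=[CH:5][C@H:1]([O:3][Se:9]C)C(=O)OCC`, Se9 bears the methyl group and a single bond to O3, and O3 links Se9 to C1. C1 is a stereocentre here, carrying hydrogen, the ester group, O3 and C5. C5-C4 rises to a double bond, and C4 is now the methylene end of a vinyl group on C1. C1-C5 drops to a single bond, as does Se9-O3. At the transition state, C1, C5, C4, Se9 and O3 form a ring of five atoms. Reaction energies are differences between the reactant and the product, each at its lowest located minimum; both levels are run on one set of geometries, from B3LYP-D3(BJ)/def2-SVP; the comparison is of electronic energies in the gas phase. This step's reaction energy is -12.2 kcal/mol at B3LYP-D3(BJ)/def2-SVP and -5.4 kcal/mol at B3LYP-D3(BJ)/def2-TZVP; the shift is +6.8 kcal/mol. Among the 139 steps counted for this class, the median shift is +11.6 kcal/mol, with eight of ten between +6.5 kcal/mol and +13.0 kcal/mol; this step is among those counted and lies inside that span. Given a further step of the class, the reaction energy at B3LYP-D3(BJ)/def2-TZVP is estimated as the one at B3LYP-D3(BJ)/def2-SVP plus 11.6 kcal/mol; the margin is 5.1 kcal/mol, that span's farthest reach from its median; what the margin covers is the shift's spread among the counted steps, not the error of either level. Worked on this step, -12.2 kcal/mol plus 11.6 kcal/mol makes -0.6 kcal/mol; at B3LYP-D3(BJ)/def2-TZVP the calculation gives -5.4 kcal/mol; 4.8 kcal/mol apart, inside the margin.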